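A forecaster in this case has the drawn reaction and the list of bonds that change, and nothing else: every energy, length and charge of the calculation stays out of sight. The reaction as drawn is `CC(C)O[c:8]1[n:5][n:1][cH:7][n:6][n:11]1.[CH:10]#[CH:2]>>CC(C)O[C@:8]12[N:5]=[N:1][C@H:7]([N:6]=[N:11]1)[CH:2]=[CH:10]2`.

As drawn, from left to right, this step is a Diels-Alder reaction of an azine with an alkyne. Partner A is `CC(C)O[c:8]1[n:5][n:1][cH:7][n:6][n:11]1`, which bears N1, N5, N6, C7, C8 and N11, and partner B is `[CH:10]#[CH:2]`, which bears C2 and C10.

Partner A is a six-membered ring of four nitrogen atoms and two carbon atoms. The ring carbons C7 and C8 stand opposite each other, each flanked by two nitrogen atoms. C7 bears a hydrogen atom, and C8 bears an isopropoxy group through its oxygen. Partner B consists of two carbon atoms joined by the triple bond C10-C2, with one hydrogen atom on each. Two bonds form as drawn, C8-C10 and C7-C2, and none is drawn as breaking. C7 and C8 thereby become the bridgeheads of a bicyclic product with three bridges of two atoms each: N5 and N1, N6 and N11, C2 and C10. In the drawn product N5-N1 and N11-N6 are double bonds, C10-C2 is a double bond, and C8-N5, C8-N11, N1-C7 and N6-C7 are single bonds.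

From these structures the forecaster reasoned toward a barrier. The forecaster reasoned that partner B carried no donor group and would be a poor electron-rich partner. The forecaster argued that the lone pair on the isopropoxy oxygen would raise the accepting orbital of the ring and shrink its coefficient at C8. The forecaster expected both effects to weaken the main orbital interaction. It thought that joining two molecules in one step would add an entropic cost. The forecaster concluded that these points should all work against a low barrier.

The two new bonds were expected to differ in length. The forecaster reasoned that C7 had the larger accepting coefficient and carried no substituent, so C7-C2 should be the shorter bond. The forecaster thought that C8-C10 should be the longer bond because of the oxygen and the isopropyl group on C8. The forecaster pictured both bonds as partly made at the saddle point. It concluded that the transition state should stand in the middle of the path.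

The calculation starts with the energies. What follows is free energy (low modes after Grimme, 1 atm) at ωB97M-V/def2-TZVP on geometries from B3LYP-D3(BJ)/def2-SVP in the gas phase, with each barrier counted from the complex of the two partners, wherever nothing else is named. The path runs in one stage, through a saddle point with a single imaginary frequency of 552i cm-1.

Reaching that saddle point asks a change of shape of each molecule. The bill opens with 20.0 kcal/mol of electronic energy to distort partner A into its transition-state shape at B3LYP-D3(BJ)/def2-SVP in the gas phase. Then comes 9.6 kcal/mol of electronic energy to distort partner B into its transition-state shape at B3LYP-D3(BJ)/def2-SVP in the gas phase. On the other side of the account stands an electronic interaction energy of -13.4 kcal/mol between the two distorted partners at the transition state at B3LYP-D3(BJ)/def2-SVP in the gas phase. For the climb itself, the calculation gives a barrier of 16.1 kcal/mol in electronic energy above the separated molecules at B3LYP-D3(BJ)/def2-SVP in the gas phase. Next comes a barrier of 26.7 kcal/mol in free energy (low modes after Grimme, 1 atm) above the complex of the two partners at ωB97M-V/def2-TZVP//B3LYP-D3(BJ)/def2-SVP in the gas phase. The blind forecast of 31.0 kcal/mol for the barrier in free energy (low modes after Grimme, 1 atm) above the complex of the two partners at ωB97M-V/def2-TZVP//B3LYP-D3(BJ)/def2-SVP in the gas phase came out 4.3 kcal/mol too high. The whole step comes with a reaction energy of -23.6 kcal/mol in free energy (low modes after Grimme, 1 atm) between the minima at the two ends of the path at ωB97M-V/def2-TZVP//B3LYP-D3(BJ)/def2-SVP in the gas phase.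

Now the geometry of the saddle point. The optimised structure has C8-C10 measuring 2.19 Å at the transition state. The forecast of 2.38 Å for C8-C10 came out 0.19 Å too long. Across the ring, the same structure has C7-C2 measuring 2.08 Å. The forecast of 2.15 Å for C7-C2 came out 0.07 Å too long, which counts as a hit. The drawn adduct closes the path with C8-C10 measuring 1.49 Å at the product end of the path and C7-C2 measuring 1.49 Å.

The electronic side of the same structure needs a definition. By bond order is meant the Wiberg bond order in the IAO basis, by charge the IAO charge, at B3LYP-D3(BJ)/def2-SVP. The two new contacts appear with C8-C10 with a bond order of 0.30 at the transition state and C7-C2 with a bond order of 0.37. The triple bond of partner B appears as C10-C2 with a bond order of 2.53. Around C8 the ring has C8-N11 with a bond order of 1.18 and C8-N5 with a bond order of 1.20. Around C7 it has N6-C7 with a bond order of 1.22 and N1-C7 with a bond order of 1.25. The two nitrogen-nitrogen bonds stand with N11-N6 with a bond order of 1.63 and N5-N1 with a bond order of 1.58.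

Charge moves between the two molecules as well. Partner A has taken up 0.06 e of charge at the transition state, and partner B has given up 0.06 e of charge at the transition state. The motion across the saddle point involves both new bonds. C8-C10 makes up 42% of the stretching of the two forming bonds in the imaginary mode, and C7-C2 makes up 58% of the stretching of the two forming bonds in the imaginary mode.

How far along the path does this structure stand? C8-C10 stands at 29% of its change in bond order at the transition state, and C7-C2 stands at 36% of its change in bond order. On average the two forming bonds stand at 33% of their change in bond order. The blind forecast that the transition state would be central does not hold: the transition state is early.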